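`O=[C:2]1[CH2:9][C@:8](c2ccccc2)(c2ccccc2F)[O:4]1>>O=[C:2]=[O:4].Fc1ccccc1[C:8](c1ccccc1)=[CH2:9]`

`CCC[C@:8]1(c2ccccc2)[CH2:9][C:2](=O)[O:4]1>>CCC[C:8](c1ccccc1)=[CH2:9].O=[C:2]=[O:4]`

The two reactions drawn here belong to one class: read from left to right, each is a loss of carbon dioxide from a beta-lactone ([2+2] cycloreversion to an alkene).

Both starting materials share the same core: a four-membered ring of C2, C9, C8 and O4. C2 is the carbonyl carbon of the lactone and carries the ring-external oxygen, C9 is a methylene, and C8 is a stereocentre with no hydrogen on it, bonded to O4 and C9 and carrying a phenyl ring in both molecules. In both reactions the ring comes apart at two bonds: C9-C2 breaks and C8-O4 breaks. The other two ring bonds stay: C9-C8 rises to a double bond and O4-C2 rises to a double bond.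

The one change between the reactions is the second group on C8, and C8 is itself a reacting atom, one that loses a bond. In the 2-fluorophenyl member that group is a benzene ring with a fluorine on the ring carbon next to the point of attachment. In the propyl member it is a straight chain of three carbons, bonded to C8 through its end carbon.

Each reaction gives carbon dioxide, built from C2, O4 and the carbonyl oxygen, and an alkene with C9 as its terminal methylene. C8 keeps its two groups in that alkene: phenyl and 2-fluorophenyl in the 2-fluorophenyl member, phenyl and propyl in the propyl member.

At 1.0 kcal/mol or less a gap counts as too close to call; each structure is optimised at B3LYP-D3(BJ)/def2-SVP, and the harmonic frequencies are computed on it at the same level; a barrier means, for both members, the height above the reactant at its lowest located minimum; the level and the medium stay the same throughout: B3LYP-D3(BJ)/def2-SVP, in the gas phase; 298.15 K and 1 atm, ideal gas, are the conditions of the free energies.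

In electronic energy the calculation gives 29.7 kcal/mol for the 2-fluorophenyl member and 31.4 kcal/mol for the propyl member, a gap of 1.7 kcal/mol with the 2-fluorophenyl member as the lower.

The 2-fluorophenyl member comes to a barrier of 27.2 kcal/mol in free energy, the propyl member to one of 29.0 kcal/mol; the gap is 1.8 kcal/mol, and the lower barrier is the 2-fluorophenyl member's.

From electronic energy to free energy the 2-fluorophenyl member's barrier moves by -2.5 kcal/mol and the propyl member's by -2.4 kcal/mol; with its sign, as the propyl member's barrier less the 2-fluorophenyl member's, the gap reads +1.7 kcal/mol and then +1.8 kcal/mol: a move of 0.1 kcal/mol.

Taking the counted pairs of the class together, 196 pairs of 106 reactions, a gap moves by 0.3 kcal/mol in the median where a barrier moves by 3.1 kcal/mol (sizes alone), and by 0.7 kcal/mol or less in eight pairs of ten; of the 151 pairs whose gap is called in electronic energy, the order in free energy is the same in 142, the reverse in none and too close to call in 9; this pair is among those counted.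

As for a further pair of this class, the gap in electronic energy carries over to free energy as it is, within 0.7 kcal/mol in eight cases of ten; the barriers themselves move at least twice as far: 3.1 kcal/mol in the median against 0.3 kcal/mol; how true the harmonic treatment is lies outside these numbers.

Worked on this pair: a move of 0.1 kcal/mol, within the allowance of 0.7 kcal/mol; the pair's order holds: the 2-fluorophenyl member has the lower barrier in electronic energy and in free energy.

How often such an estimate holds was counted on some computed cases of the class; for further cases it may hold less often.

Outside that comparison, on the same geometries, the more reliable ωB97M-V/def2-TZVP gives electronic barriers of 36.8 kcal/mol for the 2-fluorophenyl member and 38.0 kcal/mol for the propyl member.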